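Student: Can you walk me through this step, starting from the drawing and going along the path?

Tutor: Gladly, and we take it slowly. Here is the step as drawn: `C[N+:2](=[CH2:4])[C-:8](C(F)(F)F)[C:9](C)=[O:1]>>C[N:2]1[CH2:4][O:1][C:9](C)=[C:8]1C(F)(F)F`. Start on the left and read off what sits on each reacting atom. N2 carries a methyl group and the formal positive charge, and a double bond joins it to the methylene carbon C4. C8 carries the formal negative charge and the trifluoromethyl group, and it is bonded to N2 and to C9. C9 carries a methyl group, and a double bond joins it to O1. Read the atoms in a row: C4, N2, C8, C9, O1 make an open chain, and the step joins its two ends.

Now the right side. The product holds a five-membered ring. C4 stands between N2 and O1 as a ring methylene, and C9 keeps its methyl group and carries O1 by a single bond. The formal charges on N2 and C8 are gone. So C4-O1 forms, N2-C4 drops to a single bond, C9-O1 drops to a single bond, and C8-C9 rises to a double bond. The step drawn here, read from left to right, is a ring closure of an acyl azomethine ylide to a 4-oxazoline.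

Now to the calculation. The level is B3LYP-D3(BJ)/def2-SVP in the gas phase, the energies are given in electronic energy and a barrier is counted from the minimum at the reactant end of the path, unless something else is named. By bond order is meant the Wiberg bond order in the IAO basis, by charge the IAO charge. The path runs in one stage.

Keep your eye on C4 and O1. At 2% of the stretch of the path in which the bonds change, the electronic energy at B3LYP-D3(BJ)/def2-SVP in the gas phase is 2.7 kcal/mol above the minimum at the reactant end of the path, with C4-O1 at 2.43 Å (bond order 0.15).

Where does the transition state lie? The transition state comes at 43% of the stretch of the path in which the bonds change.

How high does it stand? The calculation finds a barrier that comes to 4.4 kcal/mol above the minimum at the reactant end of the path, in electronic energy at B3LYP-D3(BJ)/def2-SVP in the gas phase. Beside it stands a barrier that comes to 1.8 kcal/mol above the minimum at the reactant end of the path, in electronic energy at ωB97M-V/def2-TZVP//B3LYP-D3(BJ)/def2-SVP in the gas phase.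

How far has the bond change come at the transition state? Judged by how far the bond change has come at the transition state, 29% (under 40% early, over 60% late), the transition state is early; the per cent of the stretch says where it lies on the way, which is another measure.

And where on the stretch does C4-O1 reach the midpoint of its change? C4-O1 has made half of its change by 61% of the stretch of the path in which the bonds change.

Now look at C4 and O1 again, past the barrier. At 99% of the stretch of the path in which the bonds change, the electronic energy at B3LYP-D3(BJ)/def2-SVP in the gas phase is 8.2 kcal/mol below the minimum at the reactant end of the path, with C4-O1 at 1.50 Å (bond order 0.86). The point at 99% of that stretch is not the path's end: its energy stands 2.5 kcal/mol above the minimum at the product end of the path. The step has a reaction energy of -10.7 kcal/mol between the minima at the two ends of the path, in electronic energy at B3LYP-D3(BJ)/def2-SVP in the gas phase. This step's reaction energy is better taken from ωB97M-V/def2-TZVP, which on the same geometries gives -17.8 kcal/mol.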